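Notes for later, starting from the drawing. One partner is `c1ccc([C:6]#[N+:1][S-:5])cc1`: a phenyl ring on C6, then N1, then S5 at the other end. The other partner in one member is `c1csc([CH:2]=[CH2:7])c1`, with a 2-thienyl ring on C2 and a terminal methylene at C7. In the second member it is `C1CC1[CH:2]=[CH2:7]`, with a cyclopropyl ring on that same C2. The reaction of the first member as drawn is `c1ccc([C:6]#[N+:1][S-:5])cc1.c1csc([CH:2]=[CH2:7])c1>>c1ccc([C:6]2=[N:1][S:5][CH2:7][C@H:2]2c2cccs2)cc1`. C6-C2 forms and S5-C7 forms, and the product `c1ccc([C:6]2=[N:1][S:5][CH2:7][C@H:2]2c2cccs2)cc1` carries the varied group on C2. The one change therefore sits directly on an atom that gains a bond.

From the structures one would expect the conjugating 2-thienyl ring to activate the alkene through its frontier orbitals. The forecaster reasoned that conjugation would also support partial charge or radical character at C2. A cyclopropyl ring should offer weaker conjugation and should do little to narrow the frontier-orbital gap. The forecaster expected the 2-thienyl member to have the lower barrier, and it guessed a figure for the gap.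

What follows is electronic energy at ωB97M-V/def2-TZVP on geometries from B3LYP-D3(BJ)/def2-SVP in the gas phase, with each barrier counted from the separated molecules, wherever nothing else is named. On the order of the two barriers: the blind forecast that the 2-thienyl member would have the lower barrier holds: the barrier in electronic energy above the separated molecules at ωB97M-V/def2-TZVP//B3LYP-D3(BJ)/def2-SVP in the gas phase for the 2-thienyl member, 6.8 kcal/mol, is lower than that for the cyclopropyl member, 10.8 kcal/mol. The blind forecast of 2.0 kcal/mol for the gap by which the 2-thienyl member would lie below the other, both barriers taken in electronic energy above the separated molecules at ωB97M-V/def2-TZVP//B3LYP-D3(BJ)/def2-SVP in the gas phase, came out 2.0 kcal/mol too small, which counts as a hit. Going from the cyclopropyl ring to the 2-thienyl ring on C2, the barrier in electronic energy above the separated molecules at ωB97M-V/def2-TZVP//B3LYP-D3(BJ)/def2-SVP in the gas phase of the 2-thienyl member lies 4.0 kcal/mol below that of the cyclopropyl member.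

Now the two transition states, bond by bond. Bond orders are Wiberg bond orders in the IAO basis and charges are IAO charges, at B3LYP-D3(BJ)/def2-SVP. The group stands on C2. The bond to ask about next is C6-C2, then S5-C7 at the other alkene carbon. The two members are about the same in the share of its change in bond order that C6-C2 has made, the charge on C6 and the charge on C7, all at the transition state. For the sulfur end, the share of its change in bond order that S5-C7 has made at the transition state of the cyclopropyl member, 30%, is smaller than that at the transition state of the 2-thienyl member, 39%. Within the cyclopropyl member, at the transition state of the cyclopropyl member, C6-C2 and S5-C7 are about equally far along. As for the place on the path, the transition state is early in both members.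

Charges next, S5 and then C2. At sulfur, the charge on S5 at the transition state of the 2-thienyl member, 0.07 e, is more positive than that at the transition state of the cyclopropyl member, 0.04 e. On C2, the atom carrying the group, the calculation has a charge of -0.17 e on C2 at the transition state of the 2-thienyl member and a charge of -0.15 e on C2 at the transition state of the cyclopropyl member.

At the product end of the step, the reaction energy in electronic energy between the separate, relaxed molecules of the two sides at ωB97M-V/def2-TZVP//B3LYP-D3(BJ)/def2-SVP in the gas phase for the cyclopropyl member, -50.6 kcal/mol, and that for the 2-thienyl member, -49.8 kcal/mol, are about the same. One last pair of barriers to keep beside these: the barrier in electronic energy above the separated molecules at B3LYP-D3(BJ)/def2-SVP in the gas phase for the cyclopropyl member, 7.0 kcal/mol, is higher than that for the 2-thienyl member, 3.6 kcal/mol.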